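The problem as set concerns the step `[H]/N=C(/N)[N@@H+:5]([O-:6])[CH2:9]C>>[H]/N=C(/N)[NH:5][O:6][CH2:9]C`, in which an ethyl group bound to a positively charged nitrogen in the reactant is bound to the neighbouring oxygen in the product. How high is the barrier above the reactant, and where between the two sides does the transition state lie? The answer is wanted in the following convention. The saddle point and the energies are the RGD1 data set's: electronic energies at B3LYP-D3/TZVP in the gas phase, each side as the set optimised it. The set assigned the saddle point to this reaction with a trained classifier and reports no path followed from it at a DFT level. Bond orders (Wiberg, IAO basis) and IAO charges are ours, at B3LYP-D3(BJ)/def2-SVP on the set's geometries.

The drawn structures fix the bookkeeping. In the reactant the methylene carbon C9 is bonded to N5, which carries a hydrogen, the amidine carbon and the negatively charged O6. In the product N5 and O6 remain bonded and both formal charges are gone. C9-N5 breaks and C9-O6 forms, so the reacting atoms make a ring of three atoms at the saddle point.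

The forecaster reasoned that a primary alkyl carbon bridging two directly bonded atoms would find little stabilisation there. It reasoned that such a shift should be costly even though the removal of the charge separation would give a driving force. The forecaster thought that this driving force should pull the saddle point slightly toward the reactant side, and it expected the breaking bond to be a little longer than the forming one.

For the geometry, the optimised saddle point has 1.97 Å for C9-O6 and 1.94 Å for C9-N5 at the transition state. On the forming bond: the forecast of 2.00 Å for C9-O6 was 0.03 Å too long, which counts as a hit. The forecast of 2.05 Å for C9-N5 was 0.11 Å too long, which counts as a hit. The bond orders then say how much of the exchange is done: C9-O6 has made 34% of its change in bond order, and C9-N5 has made 57% of its change in bond order. As to position, the transition state is central.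

The energies remain. The calculation gives a barrier above the reactant that comes to 56.1 kcal/mol. Regarding that height, the blind forecast of 38.0 kcal/mol for the barrier was 18.1 kcal/mol too low. Between the two sides stands a reaction energy that comes to -15.5 kcal/mol. The way back has a reverse barrier of 71.6 kcal/mol above the product.

Answer: a barrier of 56.1 kcal/mol above the reactant at B3LYP-D3/TZVP; a central transition state.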